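`[CoH:5]<-1(<-[C-]#[O+])(<-[CH:4](=[CH2:3]1)[C@@]1(C)C[C@@H]2C(=C(C)C(=O)N2)C[C@@H]1C(=C)C(OC)=O)(<-[P:2](C)(C)C)<-[C-]#[O+]`

The organic partner is a six-membered carbon ring fused to a five-membered unsaturated lactam, and it is bound to Co5 through its vinyl group, whose carbons C4 and C3 together give one side-on hold. A ring carbon bearing a methyl group carries that vinyl group, and the neighbouring ring carbon carries a second alkene with a methyl ester, which stays off the metal. The step runs as follows: `[CoH:5]<-1(<-[C-]#[O+])(<-[CH:4](=[CH2:3]1)[C@@]1(C)C[C@@H]2C(=C(C)C(=O)N2)C[C@@H]1C(=C)C(OC)=O)(<-[P:2](C)(C)C)<-[C-]#[O+]>>[Co:5](<-[C-]#[O+])([C@H:4]([CH3:3])[C@]1(C[C@@H]2C(=C(C)C(N2)=O)C[C@@H]1C(C(=O)OC)=C)C)(<-[C-]#[O+])<-[P:2](C)(C)C`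

The step is a hydride shift from cobalt to the end carbon of a bound alkene. In the starting complex Co5 carries trimethylphosphine and two carbon monoxide ligands, along with H5 and the vinyl group. In the end drawing, C3 has become a methyl group on C4, and C4 remains bonded to Co5 and to the ring carbon. C3-H5 forms while Co5-H5 and Co5-C3 turn into an agostic contact.

The drawing leaves several matters open. How far has H5 travelled at the saddle point, and how does the alkene sit on the way there? Does Co5 let go of H5 and C3 entirely at the end? Where does the phosphorus ligand stand relative to H5 during the step? What does the step cost, and where does the final form lie against the start?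

Geometries and energies come from the neural network potential OrbMol v2; OrbMol v2 imitates ωB97M-V/def2-TZVPD, and a small network taught at that level on similar steps corrected energies and geometries alike. All three points were computed with paired spins, as a singlet.

The shape comes first. At the start the alkene lies across the line from Co5 to H5, and at the saddle point it is still partly turned. On Co5, P2 starts opposite H5, and at the end it stands beside H5. The lengths come next, beginning with the two bonds around the moving hydrogen. Co5-H5 is 1.46 Å in the reactant form, 1.49 Å in the transition state and 1.73 Å in the product form. At the transition state C3-H5 is 1.58 Å, in the product form 1.16 Å. At the transition state Co5-C3 reads 2.06 Å; it is 2.05 Å in the reactant form and 2.19 Å in the product form. The vinyl carbons follow. At the transition state Co5-C4 is 2.03 Å, in the product form 1.96 Å, and at the saddle point C4-C3 comes to 1.42 Å; it is 1.40 Å in the reactant form and 1.50 Å in the product form. Two angles complete the picture of the moving hydrogen. The angle C4-Co5-H5 measures 81° in the transition state, and at the transition state the angle Co5-H5-C3 comes to 84°. The drawing leaves it out, but at the end H5 and C3 are still held by Co5, an agostic contact.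

The energies come last. The scale is gas-phase electronic energy, from the starting form. The step passes over a 10.4 kcal/mol barrier. The barrier belongs to a single initial conformer. Counted from the start, the final form is 1.5 kcal/mol higher. Zero-point energy is left out of the electronic energies, while a hydrogen moves in this step. This is one step of the cycle, from a complex taken as already formed. Forms with the ligands rearranged were not computed, and no other reactive group of the molecule was tested. The calculation did not choose which carbon ends on cobalt; the drawing set it.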